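In `C[O:5][CH2:6]/[C:1](C)=[CH:8]/C>>C[O:5][CH:8](C)[C:1](C)=[CH2:6]`, the bond to be made is C8-O5 and the bond to be broken is C6-O5. The steps of one class all share one pattern of changing bonds between the same elements; in this step a carbon-oxygen bond forms, a carbon-oxygen bond breaks, a carbon-carbon single bond becomes a double bond and a carbon-carbon double bond becomes a single bond; the members are steps that start from one molecule, taken from two public data sets and computed anew. In the steps of one class the same bonds change and the same ones share an atom; the members have at most 10 non-hydrogen atoms. The reactant is an open-chain methyl ether with six carbon atoms and one oxygen atom, and the product is an isomer of it. In the reactant, O5 bears a methyl group and is joined to the methylene carbon C6. C6 is bonded to C1, which carries a methyl group and is double-bonded to C8. C8 bears one hydrogen and a methyl group, and the double bond is drawn with C6 and that methyl group on opposite sides. The three carbons C6, C1 and C8 form an allyl unit, and the methoxy group passes from one end of it to the other. C1-C8 drops to a single bond and C6-C1 rises to a double bond. New in the product are a terminal methylene at C6 and a secondary ether carbon at C8, which now bears O5, a methyl group, a hydrogen and C1. C8 is a stereocentre there, drawn with no configuration. At the saddle point the reacting atoms O5, C6, C1 and C8 form a ring of four atoms. Counted from the minimum at the reactant end of the path: electronic energies, gas phase, geometries from B3LYP-D3(BJ)/def2-SVP throughout. From M06-2X/def2-TZVP to ωB97M-V/def2-TZVP this step's barrier goes from 73.6 kcal/mol to 68.9 kcal/mol: by -4.7 kcal/mol. In its class, 302 steps computed alike, the same change comes to -3.6 kcal/mol in the median and to between -4.7 kcal/mol and -2.9 kcal/mol in eight of ten: this step lies at the lower edge of that span. For a next step computed alike expect the barrier at ωB97M-V/def2-TZVP within 1.1 kcal/mol of its barrier at M06-2X/def2-TZVP plus the class's median: it held in eight of ten or more of these steps. This step's own barriers, 73.6 kcal/mol at M06-2X/def2-TZVP and 68.9 kcal/mol at ωB97M-V/def2-TZVP, differ by 4.7 kcal/mol; once the median is added the distance is 1.1 kcal/mol (the sum: 70.0 kcal/mol): within the allowance. This step is one of the 302 steps counted.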